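Look first at what the drawing puts on each reacting atom: `[F:2][C:4][F:7].CC(C)(c1cccc(C#N)c1)[C:9]#[CH:1]>>CC(C)(c1cccc(C#N)c1)[C:9]1=[CH:1][C@@:4]1([F:2])[F:7]`. C4 carries two fluorines, F2 and F7, and nothing else. C1 is one end of a triple bond and carries a hydrogen. C9 is the other end, joined to a quaternary carbon that bears two methyl groups and a benzene ring with a cyano group in the meta position. Which bonds must form? C4-C1 and C4-C9 form, and C1-C9, drawn triple on the left, is drawn double on the right. The product carries a three-membered ring. The step drawn here, read from left to right, is an addition of a singlet carbene to an alkyne (a cyclopropene forms).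

What can you reason out before any number? The forecaster reasoned that lone-pair donation from the two fluorines would leave the carbene a reluctant electrophile. The forecaster thought the meta cyano group would pull weakly on the triple bond and nudge the barrier up. It reasoned that an alkyne would react less readily than an alkene with such a carbene. The forecaster expected a barrier above that of a simple alkene. The forecaster reasoned that two new carbon-carbon sigma bonds would replace one pi bond and the divalency of the carbene. It expected the three-membered ring and the lost fluorine stabilisation to eat into that gain, but it still expected an exothermic reaction.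

Now for the calculation. Unless something else is named, an energy here is an electronic energy at ωB97M-V/def2-TZVP on geometries from B3LYP-D3(BJ)/def2-SVP in the gas phase, and a barrier is counted from the separated molecules. How high is the climb? The calculation finds a barrier in electronic energy above the separated molecules at ωB97M-V/def2-TZVP//B3LYP-D3(BJ)/def2-SVP in the gas phase that comes to 11.1 kcal/mol. The blind forecast of 13.0 kcal/mol for the barrier in electronic energy above the separated molecules at ωB97M-V/def2-TZVP//B3LYP-D3(BJ)/def2-SVP in the gas phase came out 1.9 kcal/mol too high, which counts as a hit.

That is one number of several for the same saddle point. The next kind of energy brings a barrier in electronic energy with zero-point energy above the separated molecules at ωB97M-V/def2-TZVP//B3LYP-D3(BJ)/def2-SVP in the gas phase that comes to 11.7 kcal/mol. The enthalpy of activation is the enthalpy of the saddle point minus the enthalpy of the separated molecules. Here you get a barrier in enthalpy above the separated molecules at ωB97M-V/def2-TZVP//B3LYP-D3(BJ)/def2-SVP in the gas phase that comes to 11.3 kcal/mol. Free energy comes next, with a barrier in free energy (harmonic, 1 atm) above the separated molecules at ωB97M-V/def2-TZVP//B3LYP-D3(BJ)/def2-SVP in the gas phase that comes to 23.3 kcal/mol. Treat the low modes differently and you have a barrier in free energy (low modes after Grimme, 1 atm) above the separated molecules at ωB97M-V/def2-TZVP//B3LYP-D3(BJ)/def2-SVP in the gas phase that comes to 24.1 kcal/mol. What does the standard state do? The harmonic treatment now gives a barrier in free energy (harmonic, 1 M) above the separated molecules at ωB97M-V/def2-TZVP//B3LYP-D3(BJ)/def2-SVP in the gas phase that comes to 21.4 kcal/mol. The low-mode treatment gives a barrier in free energy (low modes after Grimme, 1 M) above the separated molecules at ωB97M-V/def2-TZVP//B3LYP-D3(BJ)/def2-SVP in the gas phase that comes to 22.2 kcal/mol.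

Keep the geometries and vary the level. The barrier in electronic energy above the separated molecules in the gas phase, always with the saddle point and the minima on both sides as optimised at B3LYP-D3(BJ)/def2-SVP, comes to 3.8 kcal/mol at B3LYP-D3(BJ)/def2-SVP, 2.7 kcal/mol at B3LYP-D3(BJ)/6-31G(d), 2.3 kcal/mol at PBE0-D3(BJ)/def2-SVP, 9.2 kcal/mol at ωB97X-D/6-311+G(d,p) and 11.1 kcal/mol at ωB97M-V/def2-TZVP. Take the geometry's own level as your reference. Going from B3LYP-D3(BJ)/def2-SVP to B3LYP-D3(BJ)/6-31G(d)//B3LYP-D3(BJ)/def2-SVP, in electronic energy in the gas phase, lowers the barrier, counted from the separated molecules, by 1.1 kcal/mol. Against that same reference, going from B3LYP-D3(BJ)/def2-SVP to PBE0-D3(BJ)/def2-SVP//B3LYP-D3(BJ)/def2-SVP, in electronic energy in the gas phase, lowers the barrier, counted from the separated molecules, by 1.5 kcal/mol. Your third comparison: going from B3LYP-D3(BJ)/def2-SVP to ωB97X-D/6-311+G(d,p)//B3LYP-D3(BJ)/def2-SVP, in electronic energy in the gas phase, raises the barrier, counted from the separated molecules, by 5.4 kcal/mol.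

Where does the step lead? The path shows a reaction energy of -53.1 kcal/mol in electronic energy between the minima at the two ends of the path at B3LYP-D3(BJ)/def2-SVP in the gas phase. It also shows a reaction energy of -46.9 kcal/mol in electronic energy between the minima at the two ends of the path at ωB97M-V/def2-TZVP//B3LYP-D3(BJ)/def2-SVP in the gas phase. The two sides show a reaction energy of -51.0 kcal/mol in electronic energy between the separate, relaxed molecules of the two sides at ωB97M-V/def2-TZVP//B3LYP-D3(BJ)/def2-SVP in the gas phase. The blind forecast of -46.0 kcal/mol for the reaction energy in electronic energy between the separate, relaxed molecules of the two sides at ωB97M-V/def2-TZVP//B3LYP-D3(BJ)/def2-SVP in the gas phase came out 5.0 kcal/mol too high.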